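How far does the barrier for closing this ketene into a four-membered ring depend on the way it is calculated, and what should I allow for on a next step of this kind?

Let us begin with the drawing, `C[C:5](=[C:4]=O)/[CH:8]=[CH:3]\O>>C[C:5]1=[CH:8][C@@H:3](O)[C:4]1=O`: a methyl group sits on C5, a hydroxyl group sits on C3, and the ketene oxygen sits on C4. A carbon-carbon bond forms, a carbon-carbon single bond becomes a double bond and two carbon-carbon double bonds become single bonds: this pattern the step shares with the other members of its class, steps that start from one molecule, all from a public data set, all recomputed alike. Membership goes by the changing bonds and by which of them share an atom, not by what else the molecule bears; the largest member has 10 non-hydrogen atoms.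

Now take the step slowly. The reactant is an open chain, a ketene whose two cumulated carbons are C4 and C5. C5 is joined by a single bond to C8, and C8 carries a double bond to C3, with one hydrogen on each of these two atoms. That double bond is drawn cis, with C5 and the hydroxyl group on one side. The bond C3-C4 forms, and this closes the chain. C5-C4 drops to a single bond, C5-C8 rises to a double bond, and C3-C8 drops to a single bond. At the saddle point the reacting atoms form a ring of four atoms. The product is a cyclobutenone, a four-membered carbon ring with a ketone at C4, and C3 is now a stereocentre bearing the hydroxyl group and one hydrogen.

The geometries come from B3LYP-D3(BJ)/def2-SVP; the barriers, electronic energies in the gas phase, count from the minimum at the reactant end of the path. This step's barrier is 40.8 kcal/mol at M06-2X/def2-TZVP and 39.2 kcal/mol at ωB97M-V/def2-TZVP: it moves by -1.6 kcal/mol. For that change the class's median is -1.5 kcal/mol over 388 steps computed alike; eight of ten lie between -1.9 kcal/mol and -1.1 kcal/mol; this step lies inside that span. For a next step of this class computed alike, add the class's median to its barrier at M06-2X/def2-TZVP and allow 0.4 kcal/mol either way for the barrier at ωB97M-V/def2-TZVP: the sum lay that near in eight of ten or more of the steps counted. With nothing added this step's barrier at M06-2X/def2-TZVP lies 1.6 kcal/mol from the one at ωB97M-V/def2-TZVP; the class's median brings it to 39.3 kcal/mol, which is 0.1 kcal/mol off: within the allowance. This step is itself among the 388 steps counted.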